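`c1ccc([C:1]#[N+:8][CH2-:9])cc1.Fc1ccccc1[C:7]#[CH:3]>>Fc1ccccc1[C:7]1=[CH:3][CH2:9][N:8]=[C:1]1c1ccccc1`

`c1ccc([C:1]#[N+:8][CH2-:9])cc1.Fc1c(F)c(F)c([C:7]#[CH:3])c(F)c1F>>Fc1c(F)c(F)c([C:7]2=[CH:3][CH2:9][N:8]=[C:1]2c2ccccc2)c(F)c1F`

One class holds both reactions shown: taken from left to right as drawn, either one is a 1,3-dipolar cycloaddition of a nitrile ylide to an alkyne.

The two reactions differ in one group, the aryl group on C7: a 2-fluorophenyl group in the 2-fluorophenyl member, a pentafluorophenyl group in the pentafluorophenyl member. On the left-hand side of each reaction stand two molecules. One is the nitrile ylide, a chain of C1, N8 and the methylene end C9, with a phenyl group on C1, a formal positive charge on N8 and a formal negative charge on C9. The other is a terminal alkyne, with the triple bond C7-C3, a hydrogen on C3 and the aryl group on C7. On the right-hand side of each reaction stands one uncharged molecule with a five-membered ring that holds one nitrogen atom. Its ring atoms, in sequence, are C1, N8, C9, C3 and C7. Two bonds form, C1-C7 and C9-C3, and none breaks as drawn. C7-C3 is a triple bond on the left-hand side and a double bond on the right-hand side. The carbon-nitrogen triple bond of the ylide is a double bond in the ring, and the two formal charges are gone. On both sides the changed group sits directly on C7, an atom whose bonds change. The fluorine atoms are further off: in the 2-fluorophenyl member one, on a ring carbon adjacent to the carbon bound to C7; in the pentafluorophenyl member five, one on every other ring carbon.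

The level B3LYP-D3(BJ)/def2-SVP and electronic energy are common to the four reaction energies; one definition serves both members: right-hand side less left-hand side, taken between the separate, relaxed molecules of the two sides; two reaction energies within 1.0 kcal/mol of each other are too close to call; otherwise the more negative one is named as the lower; reactants and products keep their gas-phase structures, and the solvent model is applied to these in a single-point calculation. Taken in the gas phase, the reaction energy is -91.9 kcal/mol in the 2-fluorophenyl member's case and -93.1 kcal/mol in the pentafluorophenyl member's, so that the pentafluorophenyl member lies 1.2 kcal/mol lower. In a conductor-like polarizable continuum model of acetonitrile, -91.1 kcal/mol is computed as the reaction energy of the 2-fluorophenyl member, -92.9 kcal/mol as that of the pentafluorophenyl member; the two differ by 1.8 kcal/mol, with the pentafluorophenyl member the lower. The difference, the pentafluorophenyl member's reaction energy less the 2-fluorophenyl member's, is itself a reaction energy: that of a formal exchange, the pentafluorophenyl member's reaction run forwards and the 2-fluorophenyl member's run backwards. Putting the conductor-like model of acetonitrile in place of the gas phase shifts the 2-fluorophenyl member's reaction energy by +0.8 kcal/mol and the pentafluorophenyl member's by +0.2 kcal/mol; the difference between the two changes by 0.6 kcal/mol, from -1.2 kcal/mol to -1.8 kcal/mol. Within the class (175 counted pairs from 187 reactions), a reaction energy shifts by 1.0 kcal/mol in the median, a difference by 0.3 kcal/mol (sizes only); eight in ten differences change by 0.6 kcal/mol at most; ranking is possible in the gas phase for 99 pairs: in the conductor-like model of acetonitrile the ranking comes out the same in 87, opposite in none, too close to call in 12; this pair is part of that count. In the case of one more pair from this class, no correction is applied: the difference in the gas phase is taken over in the conductor-like model of acetonitrile, and eight times out of ten that misses by 0.6 kcal/mol or less; the ranking is kept in 87 of 99 ranked pairs; single reaction energies are shifted at least twice as much, 1.0 kcal/mol against 0.3 kcal/mol in the median; the accuracy of the continuum model is not what these counts test. The rule, applied to this pair, misses by 0.6 kcal/mol, within the 0.6 kcal/mol allowed; the pentafluorophenyl member stays the lower member, in the gas phase and in the conductor-like model of acetonitrile.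

How often such an estimate holds was counted on some computed cases of the class; for further cases it may hold less often.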